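`C[N+:3]([C-:2](c1ccccc1F)[CH:8]=[CH2:4])=[CH2:9]>>C[N:3]1[C:2](c2ccccc2F)=[CH:8][CH2:4][CH2:9]1`

`C[N+:3]([C-:2](c1ccccc1)[CH:8]=[CH2:4])=[CH2:9]>>C[N:3]1[C:2](c2ccccc2)=[CH:8][CH2:4][CH2:9]1`

Each of the two reactions drawn here, read from left to right, is a 1,5-electrocyclisation of a C-vinyl azomethine ylide.

The 2-fluorophenyl member and the phenyl member share one reacting skeleton. Each starting molecule holds an open chain of five atoms: C9, N3, C2, C8 and C4. N3 carries a methyl group and a formal positive charge, and it is double-bonded to the methylene end C9. C2 carries the formal negative charge and the aryl ring, and C8 is double-bonded to the other methylene end, C4. In both reactions the two chain ends join: C9-C4 forms, and no bond breaks as drawn. N3-C9 drops to a single bond, C8-C4 drops to a single bond, and C2-C8 rises to a double bond. Each product is a neutral five-membered ring of N3, C2, C8, C4 and C9, with the methyl group on N3 and the aryl ring on C2. The one change lies in that aryl ring: the 2-fluorophenyl member has a fluorine on the ring carbon next to the one bonded to C2, where the phenyl member has a hydrogen. C2 is neither end of the new bond; it is bonded to N3 and C8, the neighbours of the two atoms that join. The fluorine sits off the chain, on the aryl ring.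

Either member's barrier starts from the reactant at its lowest located minimum; a gap is called only where it is larger than 1.0 kcal/mol; all barriers here come from one level, B3LYP-D3(BJ)/def2-SVP, in the gas phase; one set of geometries, from B3LYP-D3(BJ)/def2-SVP, serves both kinds of energy, and the harmonic frequencies come from there too; a zero-point-corrected energy holds the electronic energy and the zero-point energy of the harmonic vibrations. The barriers in electronic energy are 12.0 kcal/mol for the 2-fluorophenyl member and 10.5 kcal/mol for the phenyl member; between the two lies a gap of 1.5 kcal/mol, the phenyl member being the lower. For the 2-fluorophenyl member the barrier in the zero-point-corrected energy is 11.8 kcal/mol, for the phenyl member it is 10.3 kcal/mol: the phenyl member has the lower barrier, by 1.5 kcal/mol. From electronic energy to the zero-point-corrected energy the 2-fluorophenyl member's barrier moves by -0.2 kcal/mol and the phenyl member's by -0.2 kcal/mol: taken as the phenyl member's barrier less the 2-fluorophenyl member's, the gap is -1.5 kcal/mol before the change and after, the same to the tenth. Over 141 counted pairs, made of 99 reactions of this class, a barrier's move has a median size of 0.2 kcal/mol, a gap's move one of 0.1 kcal/mol, and eight of ten gaps move by no more than 0.3 kcal/mol; the order that is called in electronic energy, in 72 pairs, stands in the zero-point-corrected energy in 71, is turned round in none and is too close to call in 1; this pair is among those counted. Turning to a further pair of the class, the gap in electronic energy carries over to the zero-point-corrected energy as it is, within 0.3 kcal/mol in eight cases of ten; against a gap's 0.1 kcal/mol, a barrier's own median move is 0.2 kcal/mol: twice as much or more; the 0.3 kcal/mol comes from the spread of the gaps' moves and says nothing of the error of the harmonic treatment. Worked on this pair: a move of 0.0 kcal/mol, within the allowance of 0.3 kcal/mol; the order of the two holds, with the phenyl member the lower in electronic energy as in the zero-point-corrected energy.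

How often such an estimate holds was counted on some computed cases of the class; for further cases it may hold less often.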